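`[Pd+:1]<-1<-2(<-[P:5](C)(C)CC[P:6]1(C)C)([c:3]1c3CCN(CCc3c(OCC=C)cc1)C)<-[CH2:2]=[CH2:4]2`

On both sides of the step stay the five-membered ring through Pd1, P5 and P6, the aryl ring with its fused seven-membered ring that carries a methyl group on nitrogen, and the allyloxy group on the ring carbon opposite C3. The step itself is drawn here: `[Pd+:1]<-1<-2(<-[P:5](C)(C)CC[P:6]1(C)C)([c:3]1c3CCN(CCc3c(OCC=C)cc1)C)<-[CH2:2]=[CH2:4]2>>[Pd+:1]<-1<-2(<-[P:6](C)(CC[P:5]1(C)C)C)[CH2:2][CH2:4][c:3]21ccc(c2c1CCN(CC2)C)OCC=C`. The step is an insertion of an alkene into a bond between cationic palladium and an aryl carbon. An arrow marks a ligand atom that lends electrons to the metal, and neighbouring carbons with arrows are held side-on as one unit. The origin of geometries and energies is the neural network potential OrbMol v2. Reading the start, Pd1 carries P5, P6, the aryl carbon C3 and the alkene C2-C4. At the start Pd1 holds bis(dimethylphosphino)ethane. The complex is a cation with one charge, taken without a counterion. In the drawing C3-C4 forms while Pd1-C4 breaks and Pd1-C3 loosens. The alkene starts in the plane of the other ligands, so no turn from an upright form is in the barrier. At the start C3 stands across Pd1 from P5, at the end C2 from P6, and no rearranged form was calculated. The end form has C2 on Pd1 and C4 between C2 and C3, which gives a four-membered ring through Pd1, C2, C4 and C3. C3 stays on Pd1 at the end in a looser hold, drawn as an arrow.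

The forecaster was given the structures, the type of step, the method and a remark on the start, and no number. The forecaster began from a cationic palladium held by a compact, strongly donating chelate, and it judged that the starting geometry already stood near what migration needs, with little reorganisation left to pay for. It reasoned that aryl groups migrate readily, as the aryl pi system could share the forming bond with C4 through a three-centre arrangement, and that the cationic charge helped this along. Electron-rich phosphines held the alkene less electrophilically than weaker donors would, it thought, which pushed the barrier up a little, while the ring fused beside C3 kept the aryl plane in the orientation migration requires and its pressure on the ground state took a little off again. The allyloxy group and the ring amine were too remote to matter in its view. For the energy of the step it weighed a bound alkene pi bond and a metal-aryl bond against a new carbon-carbon sigma bond and a metal-alkyl bond, added the arene contact that filled the vacant site, and called the step clearly exothermic. It pictured a fairly early-to-central saddle point, with the metal still firmly on the aryl carbon.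

The geometry comes first in the answer. C3-C4 passes from 2.70 Å at the start to 2.06 Å at the saddle point and to 1.53 Å at the end, and the guess of 2.03 Å for C3-C4 at the transition state was 0.03 Å too short. Pd1-C3 moves from 2.07 Å at the start to 2.13 Å at the transition state, and for Pd1-C3 in the transition state the forecast stood at 2.10 Å, 0.03 Å too short. Pd1-C4 is 2.32 Å at the start, 2.31 Å at the saddle and 2.69 Å at the end. The angle C3-Pd1-C2 is 110° at the start and 92° at the saddle. Pd1-C2 goes from 2.12 Å at the saddle point to 2.06 Å at the end. The phosphorus atoms come next. At the start Pd1-P5 is 2.35 Å, at the transition state 2.28 Å, at the end 2.22 Å, and at the start Pd1-P6 is 2.26 Å, at the saddle point 2.30 Å, at the end 2.37 Å. OrbMol v2 imitates ωB97M-V/def2-TZVPD, and a small network trained at this level on like steps corrected its electronic energies. C2-C4 is 1.36 Å at the start, 1.42 Å at the saddle point and 1.53 Å at the end. The scale is gas-phase electronic energy, from the first minimum. The path passes over a barrier that comes to 6.5 kcal/mol. The path began from a single initial conformer. The guess for the barrier, 15.0 kcal/mol, proved 8.5 kcal/mol too high. Counted from the start, the final form is 21.2 kcal/mol lower, and the guess for the end minus the start, -14.0 kcal/mol, lay 7.2 kcal/mol too high.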